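Which bonds change in the reaction `C[CH:9]=[C:6]=O.C[Si](C)(C)CC[CH:7]=[O:8]>>C[Si](C)(C)CC[C@@H:7]1[C@H:9](C)[C:6](=O)[O:8]1`, and how high is its barrier? C9 carries a methyl group and one hydrogen and is doubly bonded to C6. C6 also carries a doubly bonded oxygen, so C6 stands between two double bonds and `C[CH:9]=[C:6]=O` is a ketene. C7 is the carbonyl carbon of the aldehyde `C[Si](C)(C)CC[CH:7]=[O:8]`, and O8 is its oxygen. Besides O8, C7 carries one hydrogen and a chain of two methylene groups, and the chain ends at a trimethylsilyl group. The silicon atom has two carbons between it and C7 and takes part in no bond that changes, and the same goes for the methyl group on C9.

The product `C[C@@H:9]1[C:6](=O)[O:8][C@@H:7]1CC[Si](C)(C)C` shows how the partners join. C7 is now bonded to C9, and O8 is now bonded to C6. The product is a lactone whose four-membered ring holds three carbons and one oxygen. Two bonds form in this reaction: C9-C7 and C6-O8. C9-C6 drops to a single bond, and C7-O8 drops to a single bond. No bond breaks as drawn. The oxygen on C6 that belonged to the ketene stays doubly bonded, and it becomes the carbonyl oxygen of the lactone. C6 therefore ends up bonded to C9, to that oxygen and to O8. In the product C9 carries the methyl group, one hydrogen, C6 and C7, while C7 carries one hydrogen, O8, C9 and the silyl chain. Both C7 and C9 are stereocentres as drawn.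

What remains is the barrier of this step. Each number in a solvent rests on single points at the gas-phase geometries, in electronic energy at B3LYP-D3(BJ)/def2-SVP, and is set against the gas phase; the barrier is counted from the complex of the two partners; up to 0.5 kcal/mol counts as about the same. For this step the calculation finds a barrier of 25.5 kcal/mol in the gas phase. For acetonitrile, the conductor-like model lowers the barrier by 0.9 kcal/mol; SMD lowers it by 1.2 kcal/mol. For toluene, the conductor-like model lowers the barrier by 0.4 kcal/mol; SMD lowers it by 0.7 kcal/mol: the first counts as about the same as in the gas phase. In the conductor-like model the barrier comes out about the same in acetonitrile and in toluene: 0.5 kcal/mol apart. Charges are IAO charges. The labelled atoms are, as drawn, C9 and C6 of the ketene and C7 and O8 of the aldehyde; C9-C7 and C6-O8 form, and C9-C6 and C7-O8 each drop to a single bond. At the transition state the labelled atoms bear about as much charge, signs aside, as at the reactant end of the path. In every 100 steps computed alike whose labelled atoms bear about as much charge, signs aside, at the transition state, acetonitrile in the conductor-like model lowers the barrier in 46, raises it in 18 and leaves it about the same in 36: this step belongs to the 46 with the lower barrier; in SMD acetonitrile lowers this step's barrier.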